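`CC(=O)c1ccc(-[n:8]2[n:9][c:2](C)[o:3][c:4]2=O)cc1`

Let us look at what sits on the ring before we move anything. We have a five-membered ring of C2, O3, C4, N8 and N9. N8 carries an aryl ring with an acetyl group in the para position, C2 carries a methyl group, and C4 carries an exocyclic oxygen. The reaction on the board is `CC(=O)c1ccc(-[n:8]2[n:9][c:2](C)[o:3][c:4]2=O)cc1>>CC(=O)c1ccc([N-:8][N+:9]#[C:2]C)cc1.O=[C:4]=[O:3]`. As drawn, from left to right, this step is a loss of carbon dioxide from a 1,3,4-oxadiazol-2(3H)-one to a nitrile imine. Two ring bonds break, C2-O3 and N8-C4, while C4-O3 rises to a double bond and C2-N9 to a triple bond.

From the structures one would expect the two strong double bonds of carbon dioxide to be worth a great deal. The forecaster reasoned that the ring lost was a stabilized system and that the nitrile imine was an energy-rich species with separated charges. It thought the acetyl-bearing aryl ring on N8 would spread the negative charge and leave this dipole less unstable than an alkyl one. The forecaster concluded that the electronic reaction energy would be uphill, because the loss of carbon dioxide would be rewarded only by entropy. It reasoned that the saddle point would stretch both ring bonds before the fragments had gained their stabilization. The barrier was expected to lie above the reaction energy, and the conjugating aryl group was expected to pull it down somewhat.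

So how high is the saddle point? A convention first: energies are given in electronic energy at ωB97M-V/def2-TZVP//B3LYP-D3(BJ)/def2-SVP in the gas phase, unless something else is named, and a barrier is counted from the reactant at its lowest located minimum. The calculation gives a barrier of 59.0 kcal/mol in electronic energy above the reactant at its lowest located minimum at ωB97M-V/def2-TZVP//B3LYP-D3(BJ)/def2-SVP in the gas phase. The blind forecast of 38.0 kcal/mol for the barrier in electronic energy above the reactant at its lowest located minimum at ωB97M-V/def2-TZVP//B3LYP-D3(BJ)/def2-SVP in the gas phase was 21.0 kcal/mol too low.

Where does the count start? We can also count along the path itself, and there we write down a barrier of 59.0 kcal/mol in electronic energy above the minimum at the reactant end of the path at ωB97M-V/def2-TZVP//B3LYP-D3(BJ)/def2-SVP in the gas phase.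

Now we keep the geometries and vary the method: the barrier in electronic energy above the reactant at its lowest located minimum in the gas phase, always with the saddle point and the minima on both sides as optimised at B3LYP-D3(BJ)/def2-SVP, comes to 53.3 kcal/mol at B3LYP-D3(BJ)/def2-SVP, 50.8 kcal/mol at B3LYP-D3(BJ)/def2-TZVP, 57.3 kcal/mol at M06-2X/6-311+G(d,p) and 59.0 kcal/mol at ωB97M-V/def2-TZVP. Two of these steps deserve their own line on the board. In electronic energy in the gas phase, the change from B3LYP-D3(BJ)/def2-SVP to B3LYP-D3(BJ)/def2-TZVP//B3LYP-D3(BJ)/def2-SVP lowers the barrier, counted from the reactant at its lowest located minimum, by 2.5 kcal/mol. In electronic energy in the gas phase, the change from B3LYP-D3(BJ)/def2-SVP to M06-2X/6-311+G(d,p)//B3LYP-D3(BJ)/def2-SVP raises the barrier, counted from the reactant at its lowest located minimum, by 4.0 kcal/mol.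

We add the continuum models last, two for each solvent. Going from the gas phase to a conductor-like polarizable continuum model of acetonitrile at B3LYP-D3(BJ)/def2-SVP, in electronic energy, lowers the barrier, counted from the reactant at its lowest located minimum, by 4.1 kcal/mol, and going from the gas phase to the SMD (solvation model based on density) continuum model of acetonitrile at B3LYP-D3(BJ)/def2-SVP, in electronic energy, lowers the barrier, counted from the reactant at its lowest located minimum, by 3.9 kcal/mol. For the other solvent, going from the gas phase to a conductor-like polarizable continuum model of toluene at B3LYP-D3(BJ)/def2-SVP, in electronic energy, lowers the barrier, counted from the reactant at its lowest located minimum, by 2.1 kcal/mol, and going from the gas phase to the SMD (solvation model based on density) continuum model of toluene at B3LYP-D3(BJ)/def2-SVP, in electronic energy, lowers the barrier, counted from the reactant at its lowest located minimum, by 2.0 kcal/mol.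

Where does the step lead? The path has a 36.9 kcal/mol reaction energy in electronic energy between the minima at the two ends of the path at B3LYP-D3(BJ)/def2-SVP in the gas phase. We then write a 42.8 kcal/mol reaction energy in electronic energy between the minima at the two ends of the path at ωB97M-V/def2-TZVP//B3LYP-D3(BJ)/def2-SVP in the gas phase. The step also has a 47.9 kcal/mol reaction energy in electronic energy between the separate, relaxed molecules of the two sides at ωB97M-V/def2-TZVP//B3LYP-D3(BJ)/def2-SVP in the gas phase. The blind forecast of 20.0 kcal/mol for the reaction energy in electronic energy between the separate, relaxed molecules of the two sides at ωB97M-V/def2-TZVP//B3LYP-D3(BJ)/def2-SVP in the gas phase was 27.9 kcal/mol too low.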